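`C[Si](C)(C)O[C:8](C)(C)[C:1](=O)[N:4]=[N+:9]=[N-:7]`

C8 of the reactant carries two methyl groups and a trimethylsilyloxy group and is also bonded to the carbonyl carbon C1, which bears the azide chain N4, N9, N7: `C[Si](C)(C)O[C:8](C)(C)[C:1](=O)[N:4]=[N+:9]=[N-:7]>>C[Si](C)(C)O[C:8](C)(C)[N:4]=[C:1]=O.[N:9]#[N:7]`. As drawn, from left to right, this step is a Curtius rearrangement. On the left stands one molecule, the acyl azide `C[C:8](C)(O[Si](C)(C)C)[C:1](=O)[N:4]=[N+:9]=[N-:7]`: C1 holds a double bond to its oxygen and a single bond to N4, N4 a double bond to N9, and N9 a double bond to N7, with a formal positive charge on N9 and a formal negative charge on N7. The right side holds two molecules, the isocyanate `C[C:8](C)([N:4]=[C:1]=O)O[Si](C)(C)C` and dinitrogen `[N:9]#[N:7]`, and neither carries a formal charge. New on the product side is C8-N4, a carbon-nitrogen bond. C8-C1 and N4-N9 are gone. C1-N4 rises to a double bond, and the isocyanate group runs from N4 through C1 to the oxygen. N9 and N7 make up dinitrogen, joined by a triple bond. The geometries come from B3LYP-D3(BJ)/def2-SVP and stay the same at both levels; by reaction energy is meant the difference between the separate, relaxed molecules of the two sides; electronic energies in the gas phase are used throughout. This step's reaction energy is -51.6 kcal/mol at B3LYP/def2-SVP and -48.6 kcal/mol at B3LYP-D3(BJ)/def2-SVP: a shift of +3.0 kcal/mol. Among the 224 steps counted for this class, the shift has a median of +3.2 kcal/mol, eight of ten from +2.4 kcal/mol to +3.8 kcal/mol; this step is among those counted and lies inside that span. For a further step of this class, add 3.2 kcal/mol to its reaction energy at B3LYP/def2-SVP to estimate the one at B3LYP-D3(BJ)/def2-SVP; the margin is 0.8 kcal/mol (how far the span above reaches from its median); what the margin covers is the shift's spread among the counted steps, not the error of either level. On this step: -51.6 kcal/mol plus 3.2 kcal/mol gives -48.4 kcal/mol; at B3LYP-D3(BJ)/def2-SVP the calculation gives -48.6 kcal/mol; 0.2 kcal/mol apart, inside the margin. B3LYP-D3(BJ)/def2-SVP puts this step's reaction energy too high: on the same geometries ωB97M-V/def2-TZVP gives -58.6 kcal/mol.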